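`[CH3:4][OH:1].Fc1ccccc1[N:3]=[CH2:8]>>[CH2:4]=[O:1].Fc1ccccc1[NH:3][CH3:8]`

`[CH3:4][OH:1].Clc1ccc([N:3]=[CH2:8])cc1>>[CH2:4]=[O:1].Clc1ccc([NH:3][CH3:8])cc1`

One class holds both reactions shown: taken from left to right as drawn, either one is an uncatalysed transfer of two hydrogens from an alcohol to an imine.

Same in both reactions: the left-hand side holds methanol, with C4 bonded to O1, three hydrogens on C4 (H4 among them) and H1 on O1. Beside it stands an imine, where N3 carries a double bond to the methylene carbon C8 and has no hydrogen. The right-hand side holds formaldehyde, built from C4 and O1, with two hydrogens left on C4 and none on O1. Beside it stands a secondary amine, where N3 bears the former H1 and C8 is a methyl carbon bearing the former H4. New on the right-hand side are H4-C8 and H1-N3. Gone from it are H4-C4 and O1-H1. C4-O1 rises to a double bond, and C8-N3 drops to a single bond.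

The one changed group is the aryl ring: a 2-fluorophenyl ring in the 2-fluorophenyl member, a 4-chlorophenyl ring in the 4-chlorophenyl member. On both sides of each reaction it sits directly on N3, an atom whose bonds change. The halogen sits further off, on the ring. Fluorine stands on the ring carbon next to the one bonded to N3, and chlorine stands on the ring carbon opposite that one.

The reaction energies compared are electronic ones, from the single level B3LYP-D3(BJ)/def2-SVP; structures are not part of the comparison: reactants and products are the gas-phase ones in both media; lower means more negative or less positive, and a lower member is named only where the two differ by more than 1.0 kcal/mol; one definition serves both members: right-hand side less left-hand side, taken between the separate, relaxed molecules of the two sides.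

Taken in the gas phase, the reaction energy is -10.9 kcal/mol in the 2-fluorophenyl member's case and -9.2 kcal/mol in the 4-chlorophenyl member's: the 2-fluorophenyl member is lower in reaction energy by 1.7 kcal/mol.

The 2-fluorophenyl member's reaction energy in a conductor-like polarizable continuum model of acetonitrile amounts to -10.4 kcal/mol, the 4-chlorophenyl member's to -9.4 kcal/mol; with a difference of 1.0 kcal/mol no lower member is named.

Run the 4-chlorophenyl member's reaction forwards and the 2-fluorophenyl member's backwards, on paper: the energy of that exchange is the 4-chlorophenyl member's reaction energy less the 2-fluorophenyl member's.

On going from the gas phase to the conductor-like model of acetonitrile the reaction energy of the 2-fluorophenyl member shifts by +0.5 kcal/mol, the one of the 4-chlorophenyl member by -0.2 kcal/mol; the difference reads +1.7 kcal/mol in the gas phase and +1.0 kcal/mol in the conductor-like model of acetonitrile and so changes by 0.7 kcal/mol.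

Within the class (133 counted pairs from 123 reactions), this change of medium shifts a reaction energy by 0.6 kcal/mol and the difference within a pair by 0.5 kcal/mol, median sizes; in eight pairs out of ten the difference changes by at most 1.0 kcal/mol; for the 91 pairs that can be ranked in the gas phase, the ranking in the conductor-like model of acetonitrile is the same in 89, reversed in none and too close to call in 2; that count includes this pair.

For one more pair from the class, the difference in the gas phase is kept as the estimate in the conductor-like model of acetonitrile, with 1.0 kcal/mol either way covering eight cases out of ten; the lower member stays the lower in 89 of 91 pairs that can be ranked; for a single reaction energy the median shift is 0.6 kcal/mol, above the difference's 0.5 kcal/mol yet under two times that; the 1.0 kcal/mol reflects how the differences scatter, not how accurate the continuum model is.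

In this pair the difference changes by 0.7 kcal/mol, within the rule's 1.0 kcal/mol; the ranking that can be given in the gas phase, with the 2-fluorophenyl member lower, is too close to call in the conductor-like model of acetonitrile.

How often such an estimate holds was counted on some computed cases of the class; for further cases it may hold less often.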